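Begin with the ring: at the saddle point of `[CH:3]#[N+:4][O-:5].C/[CH:1]=[N:7]/c1ccc(F)cc1>>C[C@@H:1]1[O:5][N:4]=[CH:3][N:7]1c1ccc(F)cc1`, the reacting atoms C3, N4, O5, C1 and N7 form a ring of five atoms. Where do those atoms come from? You can read that off the left side. `[CH:3]#[N+:4][O-:5]` supplies C3, N4 and O5: C3 carries one hydrogen and is triple-bonded to N4, N4 bears a positive charge and O5 a negative one. `C/[CH:1]=[N:7]/c1ccc(F)cc1` supplies C1 and N7, joined by a double bond; C1 carries a methyl group, and N7 carries a benzene ring with fluorine at the opposite position.

Which bonds must form? Look at the right side and you find two new ones: C3-N7 and O5-C1. What else has changed in the drawing? N7-C1 drops to a single bond, and C3-N4 is now drawn double. The step drawn here, read from left to right, is a 1,3-dipolar cycloaddition of a nitrile oxide to an imine.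

Where does the saddle point come from? You are working with geometries optimised at B3LYP-D3(BJ)/def2-SVP: the saddle point's and those of the minima on both sides. Every other level you meet today is a single point on those geometries. So three questions are open for you. How high is the barrier at the geometry's own level? What is the reaction energy there? And how far do these numbers differ from level to level?

The setting, unless another is named: electronic energy, B3LYP-D3(BJ)/def2-SVP, the gas phase, with a barrier measured from the separated molecules. Take the barrier now: the calculation gives a barrier that comes to 8.0 kcal/mol above the separated molecules, in electronic energy at B3LYP-D3(BJ)/def2-SVP in the gas phase. And the reaction energy? For the whole step you get a reaction energy that comes to -40.1 kcal/mol between the separate, relaxed molecules of the two sides, in electronic energy at B3LYP-D3(BJ)/def2-SVP in the gas phase.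

Now keep your eye on the names of the levels, and go through the basis sets one after another. What does the first single point give? It yields a barrier that comes to 6.3 kcal/mol above the separated molecules, in electronic energy at B3LYP-D3(BJ)/6-31G(d)//B3LYP-D3(BJ)/def2-SVP in the gas phase. From B3LYP-D3(BJ)/def2-SVP to B3LYP-D3(BJ)/6-31G(d)//B3LYP-D3(BJ)/def2-SVP the barrier, counted from the separated molecules, falls by 1.7 kcal/mol; both barriers are in electronic energy in the gas phase. Ask for the reaction energy as well, and you meet a reaction energy that comes to -42.5 kcal/mol between the separate, relaxed molecules of the two sides, in electronic energy at B3LYP-D3(BJ)/6-31G(d)//B3LYP-D3(BJ)/def2-SVP in the gas phase.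

Take the next basis set, and you find a barrier that comes to 10.5 kcal/mol above the separated molecules, in electronic energy at B3LYP-D3(BJ)/def2-TZVP//B3LYP-D3(BJ)/def2-SVP in the gas phase. From B3LYP-D3(BJ)/def2-SVP to B3LYP-D3(BJ)/def2-TZVP//B3LYP-D3(BJ)/def2-SVP the barrier, counted from the separated molecules, rises by 2.5 kcal/mol; both barriers are in electronic energy in the gas phase. The step as a whole now carries a reaction energy that comes to -35.3 kcal/mol between the separate, relaxed molecules of the two sides, in electronic energy at B3LYP-D3(BJ)/def2-TZVP//B3LYP-D3(BJ)/def2-SVP in the gas phase.

What about the other functionals? One single point keeps the basis set of the geometry's own level, and there you find a barrier that comes to 8.2 kcal/mol above the separated molecules, in electronic energy at PBE0-D3(BJ)/def2-SVP//B3LYP-D3(BJ)/def2-SVP in the gas phase. From B3LYP-D3(BJ)/def2-SVP to PBE0-D3(BJ)/def2-SVP//B3LYP-D3(BJ)/def2-SVP the barrier, counted from the separated molecules, moves by 0.2 kcal/mol: the two values count as about the same; both barriers are in electronic energy in the gas phase. Its counterpart for the whole step is a reaction energy that comes to -46.4 kcal/mol between the separate, relaxed molecules of the two sides, in electronic energy at PBE0-D3(BJ)/def2-SVP//B3LYP-D3(BJ)/def2-SVP in the gas phase.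

One single point remains, and it gives a barrier that comes to 13.8 kcal/mol above the separated molecules, in electronic energy at M06-2X/def2-TZVP//B3LYP-D3(BJ)/def2-SVP in the gas phase. From B3LYP-D3(BJ)/def2-SVP to M06-2X/def2-TZVP//B3LYP-D3(BJ)/def2-SVP the barrier, counted from the separated molecules, rises by 5.8 kcal/mol; both barriers are in electronic energy in the gas phase. For the whole step, you close the list with a reaction energy that comes to -42.1 kcal/mol between the separate, relaxed molecules of the two sides, in electronic energy at M06-2X/def2-TZVP//B3LYP-D3(BJ)/def2-SVP in the gas phase.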